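A: On seeing `C[Si:6](C)(C)[N:7]1C[C@H](CC#N)[C:1]1=[O:2]>>C[Si:6](C)(C)[O:2][C:1]1=[N:7]C[C@@H]1CC#N`, the forecaster thought that silicon would become pentacoordinate on its way across.

B: Across what? Read the drawing for me.

A: As drawn, from left to right, this step is a 1,3-shift of a silyl group from nitrogen to oxygen.

B: And atom by atom?

A: The reactant holds a four-membered ring with a carbonyl group in it and a trimethylsilyl group on the ring nitrogen. The ring carbon next to the carbonyl carbon carries a short side chain that ends in a cyano group. N7, C1 and O2 stand in a row. Si6 sits on N7 at the left of the arrow and on O2 at the right. Si6-N7 breaks and Si6-O2 forms. In the drawing, N7-C1 rises to a double bond and C1-O2 drops to a single bond. The product keeps a four-membered ring. Si6 keeps its three methyl groups.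

B: What shape did the forecaster give the crossing?

A: The forecaster pictured N7, C1, O2 and Si6 in one cyclic arrangement. It reasoned that the three methyl groups would lie roughly in a plane, with N7 and O2 in apical-like positions. It reasoned that silicon could tolerate the extra partner without dissociation.

B: What about the height of the climb?

A: The forecaster argued that the ring should weaken the conjugation of the nitrogen with the carbonyl group. That weakening should make the silicon-nitrogen bond easier to break and should lower the barrier somewhat. The forecaster expected the new bond from silicon to oxygen to be a favourable gain. It reasoned that the compressed angle at silicon would work against that gain. The forecaster guessed a figure for the barrier from these opposing effects.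

B: And the distances?

A: The forecaster expected both partial bonds to be stretched by a similar fraction of their normal lengths. It guessed a slightly greater distance to nitrogen than to oxygen. The forecaster concluded that the transition state would be nearly symmetric and central.

B: Take the bond to nitrogen. What do the optimised structures have?

A: They have Si6-N7 measuring 1.79 Å at the reactant end of the path and Si6-N7 measuring 2.22 Å at the transition state. The forecast of 2.10 Å for Si6-N7 came out 0.12 Å too short, which counts as a hit.

B: Now the bond to oxygen.

A: The product carries Si6-O2 measuring 1.74 Å at the product end of the path, and the saddle point of the calculation carries Si6-O2 measuring 2.06 Å at the transition state. The forecast of 2.05 Å for Si6-O2 came out 0.01 Å too short, which counts as a hit.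

B: Distances are one measure. What do the bond orders say?

A: The bond orders are of Wiberg's kind, in the IAO basis and the charges are IAO charges, at B3LYP-D3(BJ)/def2-SVP. The calculation assigns a bond order of 0.37 for Si6-O2 at the transition state and a bond order of 0.38 for Si6-N7.

B: And the bonds inside the row of N7, C1 and O2?

A: Those come to a bond order of 1.52 for N7-C1 and a bond order of 1.36 for C1-O2.

B: How far along is the shift of silicon?

A: Si6-O2 has covered 54% of the way to its product bond order, and Si6-N7 has covered 52% of the way to its product bond order. The two forming and breaking bonds have made 53% of their change in bond order on average. The blind forecast that the transition state would be central holds: the transition state is central. At the transition state, Si6-O2 and Si6-N7 are about equally far along.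

B: Does charge move on the reacting atoms?

A: For oxygen the calculation sets O2 with a charge of -0.46 e at the reactant end of the path beside O2 with a charge of -0.51 e at the transition state. The nitrogen pair is N7 with a charge of -0.46 e at the reactant end of the path and N7 with a charge of -0.41 e at the transition state. The silicon pair is Si6 with a charge of 1.19 e at the reactant end of the path and Si6 with a charge of 1.21 e at the transition state.

B: What does the whole path look like?

A: The path has a single stage, and along the path Si6-O2 and Si6-N7 change together.

B: Then on to the energies.

A: Energies are given in free energy (harmonic, 1 M) at ωB97M-V/def2-TZVP//B3LYP-D3(BJ)/def2-SVP in the gas phase, unless something else is named, and a barrier is counted from the reactant at its lowest located minimum. The step comes with a reaction energy of 8.5 kcal/mol in free energy (harmonic, 1 M) between the separate, relaxed molecules of the two sides at ωB97M-V/def2-TZVP//B3LYP-D3(BJ)/def2-SVP in the gas phase.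

B: What happens with a continuum around the molecule?

A: Going from the gas phase to a conductor-like polarizable continuum model of acetonitrile at B3LYP-D3(BJ)/def2-SVP, in electronic energy, raises the barrier, counted from the reactant at its lowest located minimum, by 1.3 kcal/mol. Going from the gas phase to the SMD (solvation model based on density) continuum model of acetonitrile at B3LYP-D3(BJ)/def2-SVP, in electronic energy, moves the barrier, counted from the reactant at its lowest located minimum, by 0.8 kcal/mol, which counts as about the same. Going from the gas phase to the SMD (solvation model based on density) continuum model of toluene at B3LYP-D3(BJ)/def2-SVP, in electronic energy, moves the barrier, counted from the reactant at its lowest located minimum, by 0.7 kcal/mol, which counts as about the same.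

B: And the barrier itself?

A: On the geometries optimised at B3LYP-D3(BJ)/def2-SVP, the saddle point's and those of the minima on both sides, the barrier in free energy (harmonic, 1 M) above the reactant at its lowest located minimum in the gas phase comes to 40.2 kcal/mol at B3LYP-D3(BJ)/def2-SVP, 38.7 kcal/mol at B3LYP-D3(BJ)/6-31G(d), 41.1 kcal/mol at ωB97X-D/6-311+G(d,p), 40.6 kcal/mol at ωB97X-D/def2-SVP and 36.4 kcal/mol at ωB97M-V/def2-TZVP. The blind forecast of 27.0 kcal/mol for the barrier in free energy (harmonic, 1 M) above the reactant at its lowest located minimum at ωB97M-V/def2-TZVP//B3LYP-D3(BJ)/def2-SVP in the gas phase came out 9.4 kcal/mol too low.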